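Two halogens and one ring oxygen mark out the reacting atoms in this case. The ring of `O=c1o[cH:9][cH:3][cH:2][c:5]1Cl` has six atoms, one of them oxygen, and it carries a carbonyl group. Chlorine sits on C5, next to the carbonyl carbon, while C9 is bonded to the ring oxygen and bears a hydrogen. Between these two atoms lie C2 and C3, each with a hydrogen of its own. The partner `[CH:7]#[C:4]Br` has two distinct ends: bromine sits on C4 and hydrogen on C7. With labels, the step as drawn is `O=c1o[cH:9][cH:3][cH:2][c:5]1Cl.Br[C:4]#[CH:7]>>O=C1O[C@H:9]2[CH:3]=[CH:2][C@:5]1(Cl)[CH:7]=[C:4]2Br`. As drawn, from left to right, this step is a Diels-Alder reaction of a 2-pyrone with an alkyne.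

Two bonds form, C5-C7 and C9-C4. Read from the labels, the carbon bearing chlorine pairs with the alkyne carbon bearing hydrogen, and the carbon bonded to the ring oxygen pairs with the alkyne carbon bearing bromine. C5 and C9 each have three neighbours in the drawn reactant and four in the drawn product: C5 holds chlorine, the carbonyl carbon, C2 and C7, and C9 holds hydrogen, the ring oxygen, C3 and C4. Three two-atom links then join C5 and C9: the carbonyl carbon with the ring oxygen, C2 with C3, and C7 with C4. In the drawn product C2-C3 rises to a double bond, while C3-C9 and C5-C2 drop to single bonds and C4-C7 drops from a triple to a double bond.

What follows is electronic energy at B3LYP-D3(BJ)/def2-SVP in the gas phase wherever nothing else is named, with each barrier counted from the complex of the two partners. By bond order is meant the Wiberg bond order in the IAO basis. The path runs in one stage.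

Where on that path does the transition state lie? The transition state lies at 38% of the stretch of the path in which the bonds change. How far have the bond changes come there? Judged by how far the bond changes have come at the transition state, 32% on average (under 40% early, over 60% late), the transition state is early; the per cent of the stretch says where it lies on the way, which is another measure.

The two bonds to look at in the climb are C5-C7 and C9-C4: at 38% of the stretch of the path in which the bonds change the electronic energy at B3LYP-D3(BJ)/def2-SVP in the gas phase is 23.5 kcal/mol above the complex of the two partners, with C5-C7 at 2.31 Å (bond order 0.28), C9-C4 at 2.18 Å (0.34).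

How high is the barrier? The calculation gives a barrier of 23.5 kcal/mol in electronic energy above the complex of the two partners at B3LYP-D3(BJ)/def2-SVP in the gas phase. Beside it stands a barrier of 26.4 kcal/mol in electronic energy above the complex of the two partners at ωB97M-V/def2-TZVP//B3LYP-D3(BJ)/def2-SVP in the gas phase.

Then C5-C7 and C9-C4 are the bonds to look at again: at 98% of the stretch of the path in which the bonds change the electronic energy at B3LYP-D3(BJ)/def2-SVP in the gas phase is 21.1 kcal/mol below the complex of the two partners, with C5-C7 at 1.71 Å (bond order 0.88), C9-C4 at 1.55 Å (0.96). At 98% of that stretch the path is not yet at its end: the energy there lies 13.5 kcal/mol above the minimum at the product end of the path. For the step as a whole the calculation finds a reaction energy in electronic energy between the minima at the two ends of the path at B3LYP-D3(BJ)/def2-SVP in the gas phase that comes to -34.6 kcal/mol.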